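Which groups sit on the reacting atoms of `C/[C:5](=[CH:9]/[C:7](c1c(F)c(F)c(F)c(F)c1F)=[O:3])[O:1][SiH3:6]>>C[C:5](/[CH:9]=[C:7](/c1c(F)c(F)c(F)c(F)c1F)[O:3][SiH3:6])=[O:1]`? C5 carries a methyl group and O1, and O1 carries the silyl group, whose silicon is Si6. C9 bears one hydrogen and links C5 to C7. C7 carries the carbonyl oxygen O3 and a pentafluorophenyl ring, a six-membered carbon ring with fluorine on five of its positions.

Where can the silyl group go? The reactant holds two oxygens: O1 with silicon on it and O3 with none. Between them runs a chain of three carbons, C5, C9 and C7. A double bond joins C5 to C9, and as drawn O1 and C7 stand cis across it. The bond between C7 and C9 is drawn single, and the bond between O3 and C7 is drawn double.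

What does the other side of the arrow show? In `C[C:5](=[O:1])/[CH:9]=[C:7](\[O:3][SiH3:6])c1c(F)c(F)c(F)c(F)c1F`, Si6 stands on O3, and O1 is a carbonyl oxygen on C5, beside the methyl group. So O1-Si6 breaks and O3-Si6 forms.

What must change along the carbon chain? With silicon gone, O1 binds only C5, so C5-O1 rises to a double bond and C9-C5 drops to a single bond. With silicon on it, O3 binds C7 and Si6, so O3-C7 drops to a single bond and C7-C9 rises to a double bond. The double bonds of the chain trade places.

What stays as it was? The methyl group remains on C5, the hydrogen on C9 and the ring on C7. In the product, O3 and C5 stand cis across the double bond between C7 and C9.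

Each number in a solvent rests on single points at the gas-phase geometries, in electronic energy at B3LYP-D3(BJ)/def2-SVP, and is set against the gas phase; the barrier is counted from the minimum at the reactant end of the path; up to 0.5 kcal/mol counts as about the same.

In the calculation, the shift of Si6 from O1 to O3 has a barrier of 5.6 kcal/mol in the gas phase.

The conductor-like model lowers the barrier by 1.4 kcal/mol in acetonitrile and lowers it by 0.7 kcal/mol in toluene.

SMD lowers the barrier by 1.7 kcal/mol in acetonitrile and lowers it by 0.6 kcal/mol in toluene.

Which of the two continuum models is used, the conductor-like one or SMD, moves the barrier by no more than 0.5 kcal/mol for either solvent.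

C7 keeps its pentafluorophenyl ring through the step.

Charges are IAO charges.

The labelled atoms are the two oxygens O1 and O3, the three chain carbons C5, C9 and C7, and the silicon Si6; at them O1-Si6 breaks, O3-Si6 forms, C7-C9 and C5-O1 rise to double bonds, and O3-C7 and C9-C5 drop to single bonds.

Signs aside, the labelled atoms bear about as much charge at the transition state as at the reactant end of the path.

In every 100 steps computed alike whose labelled atoms bear about as much charge, signs aside, at the transition state, acetonitrile in the conductor-like model lowers the barrier in 46, raises it in 18 and leaves it about the same in 36: this step belongs to the 46 with the lower barrier; in SMD acetonitrile lowers this step's barrier.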